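`[CH:4]#[N+:7][NH-:8].C/[CH:3]=[CH:6]/C=O`

Start with the ring of five atoms in which the bonds change, C3, N8, N7, C4 and C6, and with the reaction that closes it: `[CH:4]#[N+:7][NH-:8].C/[CH:3]=[CH:6]/C=O>>C[C@H:3]1[NH:8][N:7]=[CH:4][C@@H:6]1C=O`. The step drawn here, read from left to right, is a 1,3-dipolar cycloaddition of a nitrile imine to an alkene.

What do you have on the left? The nitrile imine, `[CH:4]#[N+:7][NH-:8]`, is a chain of C4, N7 and N8, with a triple bond C4-N7, a formal plus charge on N7 and a formal minus charge on N8. Hydrogen sits on C4 and on N8. The alkene, `C/[CH:3]=[CH:6]/C=O`, is an aldehyde: its double bond C6-C3 bears the aldehyde group on C6 and a methyl group on C3, the two drawn trans. On the right you have one molecule, `C[C@H:3]1[NH:8][N:7]=[CH:4][C@@H:6]1C=O`, the ring itself, with both formal charges gone. Which bonds are new? C4-C6 forms, and N8-C3 closes the ring. And what is lost? C6-C3 drops to a single bond, and C4-N7, triple on the left, is double on the right. C3 and C6 are stereocentres in the product, each drawn with a defined configuration.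

In this class two molecules become one; everything here is at B3LYP-D3(BJ)/def2-SVP in the gas phase, the geometries and harmonic frequencies too; each reaction energy is the difference between the separate, relaxed molecules of the two sides: what the product side has, less what the reactant side has. For this step the calculation gives a reaction energy of -58.1 kcal/mol in electronic energy and of -52.2 kcal/mol with zero-point energy: its correction is +5.9 kcal/mol. The correction is a change in zero-point energy, the energy that every vibration keeps even at absolute zero: one molecule made from two has more vibrations than the two had together. Leaving the class aside and counting all 22,029 computed steps in which two molecules become one, none larger than 28 non-hydrogen atoms, the median correction is +4.5 kcal/mol, four in five from +3.4 kcal/mol to +5.6 kcal/mol; where no class is known, add 4.5 kcal/mol to the electronic reaction energy and keep a margin of 1.1 kcal/mol. That count is mostly of cycloadditions, though, and a whole class of any kind can lie outside its margin. Counting this class alone, 324 steps give a median correction of +5.7 kcal/mol, four in five between +4.5 kcal/mol and +6.3 kcal/mol; this step's own correction lies inside that range. On a further step of the class the estimate of the reaction energy with zero-point energy is its electronic reaction energy plus 5.7 kcal/mol, give or take 1.2 kcal/mol (how far that range reaches from its median); such a margin covers the correction alone and says nothing of how accurate either reaction energy is. Worked on this step, the rule by the count of molecules gives -53.6 kcal/mol; computed: -52.2 kcal/mol; 1.4 kcal/mol apart, outside the count's margin of 1.1 kcal/mol. The class's rule, worked likewise: -58.1 kcal/mol plus 5.7 kcal/mol gives -52.4 kcal/mol, 0.2 kcal/mol from the computed -52.2 kcal/mol, inside the class's margin of 1.2 kcal/mol; on this step the class's rule is the closer of the two.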